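`O=C(N[C@H]1COCC(=O)N(C[CH:6]=[CH2:7])C1=O)OCc1ccccc1.C1CCC([C:4]#[N+:3][O-:2])CC1`

How far are the new bonds C7-C4 and C6-O2 formed at the transition state of this step, and what does that transition state cost in energy?

The reaction as drawn is `O=C(N[C@H]1COCC(=O)N(C[CH:6]=[CH2:7])C1=O)OCc1ccccc1.C1CCC([C:4]#[N+:3][O-:2])CC1>>O=C(N[C@H]1COCC(=O)N(C[C@@H:6]2[CH2:7][C:4](C3CCCCC3)=[N:3][O:2]2)C1=O)OCc1ccccc1`. As drawn, the step is a cycloaddition of a nitrile oxide to a terminal alkene.

The answer begins with the structures. The substrate carries an allyl group on its ring nitrogen. Within that group C6 and C7 share a carbon-carbon double bond, C7 is the terminal methylene carbon, and C6 bears the methylene group that links it to the ring nitrogen. The remaining substituents on C6 and C7 are hydrogen atoms. The cyclohexyl nitrile oxide has the cyclohexyl group on C4, a triple bond between C4 and N3, a positive formal charge on N3 and a negative formal charge on O2.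

The product carries a new five-membered ring. Within it, C7-C4 and C6-O2 are the new bonds, and C7-C6 falls to a single bond. C4-N3 is drawn as a triple bond in the reactant and as a double bond in the product. N3-O2 is drawn as a single bond on both sides, and only a computed bond order can speak for it.

The drawing leaves these questions open. How long are C7-C4 and C6-O2 in the transition structure? What bond orders do the reacting atoms share there? Which partner gives up charge, the substrate or the cyclohexyl nitrile oxide? Behind both geometries and energies stands a neural network potential, OrbMol v2. The potential aims to copy ωB97M-V with def2-TZVPD. A small network trained on similar steps at the potential's target DFT level corrected geometries and energies alike.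

The saddle point shows 2.12 Å for C7-C4 and 2.31 Å for C6-O2 at the saddle. The product has C7-C4 of length 1.50 Å at the end of the path and a C6-O2 distance of 1.44 Å at the product end of the path.

For what comes next, bond orders (Wiberg) and charges are those of GFN2-xTB. The two new bonds carry C7-C4 with a bond order of 0.30 at the saddle and C6-O2 with a bond order of 0.20. The other bonds among the reacting atoms carry C7-C6 with a bond order of 1.67, C4-N3 with a bond order of 2.10 and N3-O2 with a bond order of 1.33.

On the question of charge, the substrate has given up electron density at the saddle point, and the cyclohexyl nitrile oxide has taken up electron density at the transition state.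

That leaves the energy. Throughout, energies are gas-phase electronic energy, measured from the partners' complex. Reaching this transition state takes an activation barrier of 20.1 kcal/mol. Where does the step finish? The calculation gives an energy of reaction of -41.7 kcal/mol from one end of the path to the other. The start is one located arrangement of the partners, in one conformer, which need not be the lowest.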